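The question: how high is the barrier of the step below, and how far does that number differ from one level of theory to the next?

The step as drawn is `O=[C:7]=[CH:5]/[CH:9]=[C:2](/Cc1ccccc1)[CH:6]=[CH2:3]>>O=[C:7]1[CH2:3][CH:6]=[C:2](Cc2ccccc2)[CH:9]=[CH:5]1`. On the left, the oxygen sits on C7, a ketene carbon with double bonds to that oxygen and to C5. C5 and C9 each carry one hydrogen and are joined by a single bond. C2 carries the benzyl group and stands between C9 and C6. C6 carries one hydrogen, and C3 is a methylene end with two hydrogens.

On the right, C7 and C3 are joined, and a six-membered ring of C7, C3, C6, C2, C9 and C5 closes. One new bond forms, C7-C3, and none breaks. C5-C9 rises to a double bond, and C2-C6 rises to a double bond. C7-C5, C9-C2 and C6-C3 each drop to a single bond. The oxygen stays on C7, and the benzyl group stays on C2.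

The step drawn here, read from left to right, is a six-electron ring closure of a dienylketene to a cyclohexa-2,4-dienone.

The saddle point and the minima on both sides were optimised at B3LYP-D3(BJ)/def2-SVP in gas phase, and every other level here is a single point on those geometries. Two questions are open. What does each change of level do to the barrier? What barrier does each level then give?

For the energies, barriers are counted from the minimum at the reactant end of the path; unless something else is named they are given in electronic energy, in the gas phase, at B3LYP-D3(BJ)/def2-SVP.

The shifts come next, one level at a time. Begin with the dispersion term. At B3LYP-D3(BJ)/def2-SVP, in electronic energy, the D3(BJ) dispersion term moves the barrier, counted from the minimum at the reactant end of the path, by 0.7 kcal/mol, which counts as about the same. The following level keeps the basis set and carries another functional. Going from B3LYP-D3(BJ)/def2-SVP to PBE0-D3(BJ)/def2-SVP//B3LYP-D3(BJ)/def2-SVP, in electronic energy in the gas phase, moves the barrier, counted from the minimum at the reactant end of the path, by 1.0 kcal/mol, which counts as about the same. Then comes a level with another functional and another basis set. Going from B3LYP-D3(BJ)/def2-SVP to ωB97X-D/def2-TZVP//B3LYP-D3(BJ)/def2-SVP, in electronic energy in the gas phase, raises the barrier, counted from the minimum at the reactant end of the path, by 4.0 kcal/mol.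

Now the barriers, in the same order of levels. The closing of C7-C3 carries a 7.1 kcal/mol barrier in electronic energy above the minimum at the reactant end of the path at B3LYP-D3(BJ)/def2-SVP in the gas phase. The calculation also assigns this saddle point a 7.8 kcal/mol barrier in electronic energy above the minimum at the reactant end of the path at B3LYP/def2-SVP//B3LYP-D3(BJ)/def2-SVP in the gas phase. Next stands a 6.1 kcal/mol barrier in electronic energy above the minimum at the reactant end of the path at PBE0-D3(BJ)/def2-SVP//B3LYP-D3(BJ)/def2-SVP in the gas phase. The list of barriers ends with an 11.0 kcal/mol barrier in electronic energy above the minimum at the reactant end of the path at ωB97X-D/def2-TZVP//B3LYP-D3(BJ)/def2-SVP in the gas phase.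

What separates the open chain with its ketene carbon from the six-membered ring at the other end of the path? The step has a -30.0 kcal/mol reaction energy in electronic energy between the minima at the two ends of the path at B3LYP-D3(BJ)/def2-SVP in the gas phase. Its computed value is also a -29.9 kcal/mol reaction energy in electronic energy between the minima at the two ends of the path at B3LYP/def2-SVP//B3LYP-D3(BJ)/def2-SVP in the gas phase. Next stands a -34.1 kcal/mol reaction energy in electronic energy between the minima at the two ends of the path at PBE0-D3(BJ)/def2-SVP//B3LYP-D3(BJ)/def2-SVP in the gas phase. The list of reaction energies ends with a -30.1 kcal/mol reaction energy in electronic energy between the minima at the two ends of the path at ωB97X-D/def2-TZVP//B3LYP-D3(BJ)/def2-SVP in the gas phase.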